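`C=C[C:3]#[N+:7][O-:1].FC(F)(F)Oc1ccc([C:2]#[N:5])cc1`

Five atoms make up the ring in which the bonds change at the saddle point: C3, N7 and O1 from one reactant, C2 and N5 from the other. The reaction as drawn is `C=C[C:3]#[N+:7][O-:1].FC(F)(F)Oc1ccc([C:2]#[N:5])cc1>>C=C[c:3]1[n:7][o:1][c:2](-c2ccc(OC(F)(F)F)cc2)[n:5]1`. As drawn, from left to right, this step is a 1,3-dipolar cycloaddition of a nitrile oxide to a nitrile. The first reactant, `C=C[C:3]#[N+:7][O-:1]`, holds the reacting atoms as a chain: C3 is joined to N7 by a triple bond, and N7 is joined to O1 by a single bond. N7 carries a formal positive charge and O1 a formal negative charge. C3 bears a vinyl group, its one substituent, while N7 and O1 bear no further group. The second reactant, `[N:5]#[C:2]c1ccc(OC(F)(F)F)cc1`, is a benzonitrile. Its cyano group consists of C2 and N5, joined by a triple bond, with N5 at the end of the molecule and C2 attached directly to a benzene ring of six carbon atoms. A trifluoromethoxy group stands para to the cyano group on that ring. Neither reacting carbon, C3 or C2, carries a hydrogen atom.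

The product is `C=C[c:3]1[n:7][o:1][c:2](-c2ccc(OC(F)(F)F)cc2)[n:5]1`. Two new bonds join the reactants. C3-N5 forms between the carbon of the first reactant and the nitrogen of the cyano group. O1-C2 forms between the oxygen of the first reactant and the carbon of the cyano group. These two bonds close a ring of five atoms, which runs C3, N7, O1, C2, N5 and back to C3. The drawn product has two ring nitrogens and one ring oxygen, and it carries no formal charges. C3-N7 and N5-C2, each triple in its reactant, are bonds of this ring in the product, and in a Kekulé form each is a double bond. N7-O1 is drawn as a single bond on both sides of the reaction. In the product, the vinyl group stands on C3 and the substituted benzene ring stands on C2, each attached as in its reactant.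

Energies are electronic, at B3LYP-D3(BJ)/def2-SVP in the gas phase, counted from the complex of the two partners; how far a bond has come means the share made of its change in Wiberg bond order between the path's two ends. This step's barrier is 17.7 kcal/mol and its reaction energy -48.5 kcal/mol. The saddle point has C3-N5 at 2.02 Å (bond order 0.32) and O1-C2 at 2.29 Å (bond order 0.20). On the mean the two forming bonds have come 22% of their way at the saddle point; the 59 steps of its class computed alike show a median of 21%, eight of ten between 19% and 23%: this step lies at the upper edge of that span, within a point of its end. These steps split at their median reaction energy, -52.5 kcal/mol: the more downhill half has its saddle points at a median of 20%, the other half at 22%: in this class the bonds have come less far at the saddle points of the more downhill steps; this step is of the less downhill half. Three classes, computed alike and ordered by their median reaction energies, each with that median and, behind it, the median of how far the bonds have come at its saddle points: this step's class, 59 steps: -52.5 kcal/mol, 21%; a 6 pi electrocyclic ring closure, 176 steps: -22.7 kcal/mol, 40%; a 1,3-silyl shift of an allylsilane, 146 steps: +4.1 kcal/mol, 51%. In this step's class the bonds have come within 2 points of the class's median in eight of ten or more of the steps: so much to allow for on a next step of the class; less far the more downhill that next step is.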